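`c1ccc(cc1)/[CH:1]=[C:7](\c1ccccc1)[C:5]([NH:6][c:4]1nc2cccccc-2c1)=[O:3]`

A: The molecule holds four rings in all: two separate phenyl rings and a fused pair, in which a five-membered ring with one nitrogen shares an edge with a seven-membered ring of carbon atoms. One phenyl ring sits on C1 and the other on C7, and C1-C7 is a double bond. C7 also carries the carbonyl carbon C5, which bears O3 and leads to N6, and N6 holds H6 and C4, the carbon of the five-membered ring that stands beside the ring nitrogen. `c1ccc(cc1)/[CH:1]=[C:7](\c1ccccc1)[C:5]([NH:6][c:4]1nc2cccccc-2c1)=[O:3]`

B: The moving part is C5-N6, the single link between the carbonyl carbon and the nitrogen that carries the fused pair. What happens here is a turn about the bond from carbon to nitrogen in an N-aryl amide. The carbon end of that bond holds O3 and C7, and the nitrogen end holds H6 and C4. A neural network potential named OrbMol v2 produced the energies and geometries.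

A: On which side of the carbonyl do the nitrogen's two partners sit?

B: At the start C4 stands on the side of O3, and at the end H6 does.

A: The forecaster took the start for an ordinary secondary amide, with the fused rings lying in the amide plane, a ring carbon-hydrogen beside O3 and the ring nitrogen turned away. The forecaster judged the end strained, for the large bicyclic group then pressed against C7 and had to twist out of the amide plane, losing conjugation and the contact with O3. Some of that cost seemed repaid, as the substituent on C7 was already twisted and an aryl face could stack on a phenyl ring. The barrier was taken for that of an amide whose nitrogen lone pair was shared, with the electron-poor ring still able to accept that pair once the carbonyl overlap was lost, which placed it below an alkyl amide. Conjugation of the carbonyl with the vinyl group was thought to weaken the amide resonance a little further. At the transition state, C5-N6 was pictured losing its partial double bond and stretching toward a single bond.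

B: Gas-phase electronic energy is meant, measured from the starting form, if nothing else is said. The calculation shows a barrier of 13.3 kcal/mol in electronic energy. A single starting conformer lies behind the barrier. The forecast of 16.0 kcal/mol for the barrier in electronic energy ended up 2.7 kcal/mol too high.

A: And the energy of the end?

B: The end lies 2.6 kcal/mol above the start in electronic energy. The guess for the end minus the start in electronic energy, 6.0 kcal/mol, ended up 3.4 kcal/mol too high. The profile also holds 10.7 kcal/mol in electronic energy for the reverse step. Thermal corrections give a barrier of 13.4 kcal/mol in free energy at 298 K, low modes treated after Grimme. In free energy at 298 K the end lies at 2.7 kcal/mol against the start.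

A: What stands behind those energies?

B: The potential was built to copy ωB97M-V in def2-TZVPD.

A: What does the axis itself do?

B: C5-N6 is 1.37 Å at the start, 1.44 Å in the transition structure and 1.38 Å at the end. For the axis at the transition state the forecast was 1.43 Å, 0.01 Å too short. At the transition state C5-O3 reads 1.20 Å; it is 1.21 Å at the start and 1.21 Å at the end.

A: How far does the turn go?

B: The torsion angle O3-C5-N6-H6 is about 175° at the start, 74° in the transition state and about 10° at the end. The torsion angle O3-C5-N6-C4 passes from about -5° through -65° at the transition state to about -165°. At the transition state C4 and H6 straddle the carbonyl plane and lean toward O3. At the transition state the total of the bond angles around N6 comes to about 345°; it is 360° at the start and 360° at the end.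

A: Does the motion stay at that one bond?

B: The group joined through C5-C7 turns as well. The departure from flat about C5-C7 runs from about 35° at the start to about 5° at the saddle and to about 60° at the end.

A: Was the other way over examined?

B: Only one of the two paths over the top was followed.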